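Note to self, beginning with the groups at the reacting atoms, read straight off the drawing: `C/[N:4]=[C:7](\c1ccncc1)[N:5]=[N+:8]=[N-:2]>>C[n:4]1[c:7](-c2ccncc2)[n:5][n:8][n:2]1`. As drawn, from left to right, this step is an azide-tetrazole ring closure.

The reactant is one molecule with an open chain at its reacting end: an imine whose nitrogen N4 carries a methyl group and whose carbon C7 carries a pyridine ring, attached through the ring carbon opposite the pyridine nitrogen. C7 also carries the azide, the three-nitrogen chain N5, N8, N2, drawn with a formal plus charge on the central N8 and a formal minus charge on the terminal N2. The two atoms that have to meet are therefore N4, the methyl-bearing imine nitrogen, and N2, the end of the chain, which has no substituent. The product is also one molecule: a tetrazole, a five-membered ring of four nitrogens and one carbon, running N4, C7, N5, N8, N2 and back to N4, and drawn with no formal charges. The new bond is N4-N2, which forms and closes the ring. No bond is lost outright in the drawing. Written with localised double bonds, the ring shows N4-C7 and N5-N8 each dropping to a single bond, while C7-N5 rises to a double bond.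

Geometries, harmonic frequencies and energies are all computed at B3LYP-D3(BJ)/def2-SVP in the gas phase; the two reaction energies told here are taken between the reactant and the product, each at its lowest located minimum, as the product side's energy less the reactant side's; the class is one in which one molecule becomes another. In electronic energy the reaction energy is -17.8 kcal/mol, with zero-point energy -16.0 kcal/mol: this step's correction comes to +1.8 kcal/mol. Zero-point energy is what vibrations hold even at absolute zero; as many molecules leave as entered, and what changes is how stiff the vibrations are. For the 14,077 computed steps of whatever class in which one molecule becomes another, the largest with 26 non-hydrogen atoms, the middle one of the corrections is 0.0 kcal/mol; four in five stay between -0.9 kcal/mol and +1.8 kcal/mol; a step of an unknown class can go by its electronic reaction energy alone, give or take 1.8 kcal/mol. Within the class, over 401 counted steps, the correction has its median at +1.0 kcal/mol; +0.9 kcal/mol to +1.7 kcal/mol holds four of five; this step lies over that range. For a further step of the class: add 1.0 kcal/mol to its electronic reaction energy to obtain the one with zero-point energy; margin 0.7 kcal/mol, that range's farthest reach from its median; the margins told here describe the correction's spread, not the reaction energy's accuracy. Worked on this step, the rule by the count of molecules keeps -17.8 kcal/mol; computed: -16.0 kcal/mol; 1.8 kcal/mol apart, inside the count's margin of 1.8 kcal/mol. By the class's median, -17.8 kcal/mol plus 1.0 kcal/mol, the estimate for this step is -16.8 kcal/mol: a gap of 0.8 kcal/mol to the computed -16.0 kcal/mol, outside the class's margin of 0.7 kcal/mol; the nearer estimate is the class's.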